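Question: how high is the barrier of the step `C(C)(C)(C)C[C@@H](/[CH:5]=[N:11]/c1ccc(cc1)F)NC(OC(C)(C)C)=O.C1[C@@H]([C:1](=O)[OH:4])[N:3](CC1)/[CH:2]=[CH:6]\C>>[O-:4][C:1](=O)[C@H]1/[N+:3](CCC1)=[CH:2]/[C@H:6](C)[C@H:5]([C@H](CC(C)(C)C)NC(=O)OC(C)(C)C)[NH:11]c1ccc(F)cc1`, and how long are C5-C6 and N11-H4 at its transition state?

The forecaster saw the structures and the bonds that change, and it saw no number of the calculation. As drawn, the step is an addition of a proline enamine to an imine. As drawn, C5-C6 forms, N11-H4 forms and H4-O4 breaks, and the product carries a positive charge on N3 and a negative charge on O4.

The forecaster argued that the acid would act on the imine within one cyclic arrangement. The forecaster reasoned that the acid and N11 would attract each other strongly, and it assumed that contact between the large side groups would add to this. It judged that these attractions would offset much of the cost of bond formation and charge separation. It expected the enamine to be a good donor. It judged the imine only moderately electrophilic, and it argued that charge would have to develop in the gas phase. The forecaster concluded that the transition state would lie above the isolated molecules.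

For the geometry, the forecaster expected C5-C6 to be clearly longer than a bond but close to formed. It reasoned that the imine nitrogen would be strongly basic, and it thought the acid proton would be needed to make C5 electrophilic. The forecaster concluded that proton transfer would run ahead of carbon-carbon bond formation, and that H4 would sit closer to N11 than to O4.

The neural network potential OrbMol v2 produced structures and energies. Counting starts at the separated molecules, in gas-phase electronic energy. For the height of the step, the calculation arrives at a barrier that comes to 2.2 kcal/mol. The blind guess of 5.0 kcal/mol for the barrier turned out 2.8 kcal/mol too high. The energy balance of the step is a reaction energy of -18.7 kcal/mol between the separated, relaxed molecules of both sides. The path was traced from one starting conformer.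

Now the geometry. The optimised structure shows C5-C6 of length 2.34 Å at the saddle. The forecast of 2.05 Å for C5-C6 came out 0.29 Å too short. The same pair of atoms shows C5-C6 of length 1.58 Å at the product end of the path.

GFN2-xTB provided the bond orders, of Wiberg's kind. The new carbon-carbon link carries a C5-C6 bond order of 0.28 in the transition structure. The neighbouring bonds of the enamine part carry a C2-C6 bond order of 1.46 and an N3-C2 bond order of 1.36. On the imine and acid side stand a C5-N11 bond order of 1.42 and an O4-C1 bond order of 1.41.

The proton remains to be placed. Its bond to the acid oxygen shows H4-O4 at 0.97 Å in the path's first minimum, beside H4-O4 measuring 1.61 Å at the saddle. That contact carries an H4-O4 bond order of 0.10. The proton's other partner, N11, shows N11-H4 at 1.02 Å at the end of the path. The computation returns an N11-H4 bond order of 0.78 in the transition state and N11-H4 measuring 1.05 Å at the transition state. The guess of 1.18 Å for N11-H4 lay 0.13 Å too long. The potential aims to copy ωB97M-V with def2-TZVPD. To agree with DFT on steps of this kind, the energy of the saddle point was lowered by three tenths of a kcal/mol. Electronic energies hold no zero-point energy, while a hydrogen moves in this step.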